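Let me read the drawing. I start with the 2-fluorophenyl member: `CC/[N:4]=[C:8](\C)[O:9][C:1](=O)c1ccccc1F>>CC[N:4]([C:8](C)=[O:9])[C:1](=O)c1ccccc1F`. On the left, N4 carries an ethyl group and a double bond to C8. C8 carries a methyl group and is joined through O9 to the carbonyl carbon C1. C1 carries the aromatic ring. The fluorine sits on the ring carbon next to the one bonded to C1. On the right, N4 holds C1 and C8 at once.

So I commit to the bond changes. N4-C1 forms and O9-C1 breaks. C8-O9 rises to a double bond, and C8-N4 drops to a single bond. The other member has chlorine in place of that fluorine: `CC/[N:4]=[C:8](\C)[O:9][C:1](=O)c1ccccc1Cl`. The one change therefore lies in the group on C1, an atom that gains one bond and loses another.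

What did the structures alone suggest? The forecaster reasoned that both halogens would make C1 more electrophilic. It thought fluorine would give more electron density back to the ring and the carbonyl. It judged the net pull of chlorine to be comparable or slightly greater. The forecaster expected the chlorine to twist the ring away from the carbonyl in the reactant. That twist should cost the reactant some conjugation. The forecaster reasoned that the transition state would have lost that conjugation in either member. The fluoro ring would stay nearer planarity and keep its conjugation until the climb. The forecaster concluded that the 2-chlorophenyl member would have the lower barrier, and it guessed the size of the gap.

Now I need energies. The setting, unless another is named: electronic energy, ωB97M-V/def2-TZVP//B3LYP-D3(BJ)/def2-SVP, the gas phase, with a barrier measured from the reactant at its lowest located minimum. On the two barriers: the blind forecast that the 2-chlorophenyl member would have the lower barrier holds: the barrier in electronic energy above the reactant at its lowest located minimum at ωB97M-V/def2-TZVP//B3LYP-D3(BJ)/def2-SVP in the gas phase for the 2-fluorophenyl member, 20.0 kcal/mol, is higher than that for the 2-chlorophenyl member, 17.9 kcal/mol. The blind forecast of 1.2 kcal/mol for the gap by which the 2-chlorophenyl member would lie below the other, both barriers taken in electronic energy above the reactant at its lowest located minimum at ωB97M-V/def2-TZVP//B3LYP-D3(BJ)/def2-SVP in the gas phase, came out 0.9 kcal/mol too small, which counts as a hit.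

I pin the difference down once more. The barrier in electronic energy above the reactant at its lowest located minimum at ωB97M-V/def2-TZVP//B3LYP-D3(BJ)/def2-SVP in the gas phase of the 2-fluorophenyl member lies 2.1 kcal/mol above that of the 2-chlorophenyl member.

Next, I look at each transition state. The change sits on the group at C1, so I ask about N4-C1, and then about O9-C1. By bond order is meant the Wiberg bond order in the IAO basis, at B3LYP-D3(BJ)/def2-SVP. The two members are about the same in the mean share of their change in bond order that the two forming and breaking bonds have made, the share of its change in bond order that N4-C1 has made, the share of its change in bond order that O9-C1 has made and the synchronicity, all at the transition state. The transition state is central in both members.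

Now I go to the end of the step. The reaction energy in electronic energy between the reactant and the product, each at its lowest located minimum at ωB97M-V/def2-TZVP//B3LYP-D3(BJ)/def2-SVP in the gas phase for the 2-fluorophenyl member, -16.2 kcal/mol, is higher than that for the 2-chlorophenyl member, -17.8 kcal/mol.

One comparison remains, and I put it beside the barriers above. The barrier in electronic energy above the reactant at its lowest located minimum at B3LYP-D3(BJ)/def2-SVP in the gas phase for the 2-chlorophenyl member, 16.4 kcal/mol, is lower than that for the 2-fluorophenyl member, 18.4 kcal/mol.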